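What is the barrier of the step below, and on which choices does that number depend?

In `Brc1ccc([S@@:4]([CH2:7][CH:2]=[CH2:1])=[O:5])cc1>>Brc1ccc([S:4][O:5][CH2:1][CH:2]=[CH2:7])cc1`, C1-O5 forms and C7-S4 breaks. Meanwhile C2-C7 rises to a double bond, C1-C2 drops to a single bond, and S4-O5 drops to a single bond. The allyl chain therefore turns round: it leaves S4 through C7 and arrives at O5 through C1. S4 keeps its bromophenyl ring on both sides of the arrow. At the transition state the reacting atoms form a ring of five atoms. As drawn, from left to right, this step is a [2,3]-sigmatropic rearrangement of an allylic sulfoxide or selenoxide (the Mislow-Evans type).

Two questions are open. How high is the saddle point between these two structures? And how does the quoted height respond to the kind of energy, the level of theory and the medium?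

Unless something else is named, barriers are counted from the reactant at its lowest located minimum and given in electronic energy, in the gas phase, at ωB97M-V/def2-TZVP//B3LYP-D3(BJ)/def2-SVP. The reference value for this step is a 23.7 kcal/mol barrier above the reactant at its lowest located minimum, in electronic energy at ωB97M-V/def2-TZVP//B3LYP-D3(BJ)/def2-SVP in the gas phase.

Now the kinds of energy, one at a time. The zero-point term brings a 23.1 kcal/mol barrier above the reactant at its lowest located minimum, in electronic energy with zero-point energy at ωB97M-V/def2-TZVP//B3LYP-D3(BJ)/def2-SVP in the gas phase. Thermal terms lead on to a 22.7 kcal/mol barrier above the reactant at its lowest located minimum, in enthalpy at ωB97M-V/def2-TZVP//B3LYP-D3(BJ)/def2-SVP in the gas phase.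

The free energy of activation is the difference in Gibbs energy between the transition state and the reactant, the quantity that enters a rate expression. For this saddle point the calculation gives a 23.8 kcal/mol barrier above the reactant at its lowest located minimum, in free energy (harmonic, 1 atm) at ωB97M-V/def2-TZVP//B3LYP-D3(BJ)/def2-SVP in the gas phase. Treating the low-frequency vibrations in another way yields a 23.6 kcal/mol barrier above the reactant at its lowest located minimum, in free energy (low modes after Grimme, 1 atm) at ωB97M-V/def2-TZVP//B3LYP-D3(BJ)/def2-SVP in the gas phase.

The standard state is the remaining choice of this kind. With harmonic vibrations it brings a 23.8 kcal/mol barrier above the reactant at its lowest located minimum, in free energy (harmonic, 1 M) at ωB97M-V/def2-TZVP//B3LYP-D3(BJ)/def2-SVP in the gas phase. With the Grimme treatment the counterpart is a 23.6 kcal/mol barrier above the reactant at its lowest located minimum, in free energy (low modes after Grimme, 1 M) at ωB97M-V/def2-TZVP//B3LYP-D3(BJ)/def2-SVP in the gas phase.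

What happens when the method changes and the structures stay as they are? Level after level on the same structures (the saddle point and the minima on both sides, from B3LYP-D3(BJ)/def2-SVP), the barrier in electronic energy above the reactant at its lowest located minimum in the gas phase reads 11.4 kcal/mol at B3LYP-D3(BJ)/def2-SVP, 13.3 kcal/mol at B3LYP/6-31G(d), 17.6 kcal/mol at ωB97X-D/def2-SVP and 23.7 kcal/mol at ωB97M-V/def2-TZVP. Taken one by one, with B3LYP-D3(BJ)/def2-SVP as the reference, B3LYP/6-31G(d)//B3LYP-D3(BJ)/def2-SVP gives a barrier, counted from the reactant at its lowest located minimum, that is 1.9 kcal/mol higher, in electronic energy in the gas phase. In the same comparison, with B3LYP-D3(BJ)/def2-SVP as the reference, ωB97X-D/def2-SVP//B3LYP-D3(BJ)/def2-SVP gives a barrier, counted from the reactant at its lowest located minimum, that is 6.2 kcal/mol higher, in electronic energy in the gas phase.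

Last comes the continuum solvent, with two models for each of two solvents. For the first solvent, the barrier, counted from the reactant at its lowest located minimum, rises by 1.4 kcal/mol on the way from the gas phase into a conductor-like polarizable continuum model of toluene, at B3LYP-D3(BJ)/def2-SVP, in electronic energy, and the barrier, counted from the reactant at its lowest located minimum, moves by 0.7 kcal/mol on the way from the gas phase into the SMD (solvation model based on density) continuum model of toluene, at B3LYP-D3(BJ)/def2-SVP, in electronic energy: the two values count as about the same. For the second solvent, the barrier, counted from the reactant at its lowest located minimum, rises by 2.6 kcal/mol on the way from the gas phase into a conductor-like polarizable continuum model of acetonitrile, at B3LYP-D3(BJ)/def2-SVP, in electronic energy, and the barrier, counted from the reactant at its lowest located minimum, rises by 1.8 kcal/mol on the way from the gas phase into the SMD (solvation model based on density) continuum model of acetonitrile, at B3LYP-D3(BJ)/def2-SVP, in electronic energy.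

Where does the step lead? The step has a reaction energy of -9.8 kcal/mol between the minima at the two ends of the path, in electronic energy at B3LYP-D3(BJ)/def2-SVP in the gas phase. It also has a reaction energy of 0.0 kcal/mol between the minima at the two ends of the path, in electronic energy at ωB97M-V/def2-TZVP//B3LYP-D3(BJ)/def2-SVP in the gas phase.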